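`COC(OC)[CH2:2][C:5]Cl`

H2-C5 has to form. H2-C2 has to break. The reaction as drawn is `COC(OC)[CH2:2][C:5]Cl>>COC(OC)/[CH:2]=[CH:5]/Cl`. As drawn, from left to right, this step is a 1,2-shift of hydrogen in a singlet carbene.

What stands on the left? The molecule is `COC([CH2:2][C:5]Cl)OC`, a single open chain. Its carbene carbon is C5, which carries a chlorine atom and has no hydrogen of its own. Next to it lies C2, a methylene carbon that holds H2 and a second hydrogen, and also carries the dimethoxymethyl group.

What stands on the right? The molecule is `COC(/[CH:2]=[CH:5]/Cl)OC`, again a single open chain, now an alkene between C2 and C5. As drawn, the chlorine atom on C5 and the dimethoxymethyl group on C2 lie on opposite sides of that double bond.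

Which bonds differ between the two sides? H2-C5 forms, and C5 now bears a hydrogen beside its chlorine atom. H2-C2 breaks, and one hydrogen remains on C2. C2-C5 rises to a double bond.

Each reaction energy is the difference between the reactant and the product, each at its lowest located minimum: what the product side has, less what the reactant side has; a single level serves throughout, B3LYP-D3(BJ)/def2-SVP in the gas phase, for geometries and harmonic frequencies too; throughout this class one molecule becomes another; free energies are for ideal gases at 298.15 K, each species at 1 atm. This step has an electronic reaction energy of -61.9 kcal/mol; in free energy it stands at -60.5 kcal/mol: a correction of +1.4 kcal/mol. By itself the entropy term is +0.1 kcal/mol: no molecule is gained or lost, so little free motion is traded for vibration or back; the rest of the correction, +1.3 kcal/mol, is zero-point energy and thermal enthalpy. For the 14,077 computed steps of whatever class in which one molecule becomes another, the largest with 26 non-hydrogen atoms, the correction has a median of 0.0 kcal/mol, and four in five lie between -1.7 kcal/mol and +2.8 kcal/mol; without a class to go by, the estimate is the electronic reaction energy itself, give or take 2.8 kcal/mol. Counting this class alone, 117 steps give a median correction of +1.7 kcal/mol, four in five between +0.3 kcal/mol and +2.8 kcal/mol; this step's own correction lies inside that range. With the class known, add 1.7 kcal/mol to a further step's electronic reaction energy to get the one in free energy, with a margin of 1.4 kcal/mol (how far that range reaches from its median); neither margin says how accurate a reaction energy is at this level: each measures the spread of the correction. This step by the coarser rule: -61.9 kcal/mol unchanged, against -60.5 kcal/mol from the calculation, a gap of 1.4 kcal/mol, inside that rule's margin of 2.8 kcal/mol. The class's rule, worked likewise: -61.9 kcal/mol plus 1.7 kcal/mol gives -60.2 kcal/mol, 0.3 kcal/mol from the computed -60.5 kcal/mol, inside the class's margin of 1.4 kcal/mol; of the two the class's rule lands nearer.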